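Read off the drawings, the two reactions share one partner, `[CH2:7]=[C:6](Cl)C=O`, whose C6 carries a chlorine and an aldehyde group, while C7 is a methylene end. The other partner is a substituted cyclopentadiene: `C[C:8]1=[CH:4][CH:2]=[CH:3]C1` in the methyl member and `CO[C:8]1=[CH:4][CH:2]=[CH:3]C1` in the methoxy member. The one change is the group on C8, and C8 is itself a reacting atom that gains a bond. The methyl member runs as `C[C:8]1=[CH:4][CH:2]=[CH:3]C1.O=C[C:6](Cl)=[CH2:7]>>C[C@:8]12C[C@H:3]([CH:2]=[CH:4]1)[C@:6](Cl)(C=O)[CH2:7]2`. C8-C7 and C3-C6 are the two new bonds, and they close a six-membered ring. C4-C2 rises to a double bond, while C8-C4, C2-C3 and C7-C6 each drop to a single bond.

From the structures one would expect the oxygen of the methoxy group to raise the filled frontier orbital of the diene more than a methyl group would. The forecaster reasoned that this would narrow the gap to the empty orbital of the alkene, whichever terminus would bond first. The forecaster judged that the placing of C8 relative to C6 would cost the methoxy group part of its advantage. It concluded that a strong but poorly directed donor should outweigh a weak one. It guessed a size for the resulting gap as well.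

Barriers are counted from the separated molecules; unless something else is named they are given in electronic energy, in the gas phase, at ωB97M-V/def2-TZVP//B3LYP-D3(BJ)/def2-SVP. On the order of the two members, the blind forecast that the methoxy member would have the lower barrier does not hold: the barrier in electronic energy above the separated molecules at ωB97M-V/def2-TZVP//B3LYP-D3(BJ)/def2-SVP in the gas phase for the methyl member, 11.0 kcal/mol, is lower than that for the methoxy member, 12.6 kcal/mol. In the calculation, the barrier in electronic energy above the separated molecules at ωB97M-V/def2-TZVP//B3LYP-D3(BJ)/def2-SVP in the gas phase of the methoxy member lies 1.6 kcal/mol above that of the methyl member. The blind forecast of 2.0 kcal/mol for the gap by which the methoxy member would lie below the other, both barriers taken in electronic energy above the separated molecules at ωB97M-V/def2-TZVP//B3LYP-D3(BJ)/def2-SVP in the gas phase, came out 3.6 kcal/mol too large.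

The group stands on C8. The bond to ask about next is C8-C7, then C3-C6. By bond order is meant the Wiberg bond order in the IAO basis, by charge the IAO charge, at B3LYP-D3(BJ)/def2-SVP. Taking each member in turn, at the transition state of the methyl member, C3-C6 is less advanced than C8-C7, and at the transition state of the methoxy member, C8-C7 is further along than C3-C6. As for the position along the path, the transition state is early in both members. The two members are about the same in the share of its change in bond order that C8-C7 has made, the share of its change in bond order that C3-C6 has made, the charge on C3 and the charge on C6, all at the transition state.

The atom that carries the group is where the two members part: the charge on C8 at the transition state of the methoxy member, 0.23 e, is more positive than that at the transition state of the methyl member, 0.05 e. Across the forming bond, the charge on C7 at the transition state of the methyl member, -0.25 e, is more positive than that at the transition state of the methoxy member, -0.28 e.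

The step ends at `C[C@@]12C=C[C@@H](C1)[C@](Cl)(C=O)C2` and `CO[C@]12C=C[C@H](C1)[C@@](Cl)(C=O)C2`, and for these two, the reaction energy in electronic energy between the separate, relaxed molecules of the two sides at ωB97M-V/def2-TZVP//B3LYP-D3(BJ)/def2-SVP in the gas phase for the methoxy member, -28.3 kcal/mol, is higher than that for the methyl member, -31.4 kcal/mol. One further pair of barriers remains for the reader to set beside the gap above: the barrier in electronic energy above the separated molecules at B3LYP-D3(BJ)/def2-SVP in the gas phase for the methyl member, 4.8 kcal/mol, is lower than that for the methoxy member, 6.7 kcal/mol.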